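What happens, bond by bond, along the path of the step `C[C:11]1=[CH:1][C@H:9]2[C:3](=O)[O:7][C@@H:6]1[C:8](C1CC1)=[CH:5]2>>C[c:11]1[cH:1][cH:9][cH:5][c:8](C2CC2)[cH:6]1.O=[C:3]=[O:7]`, and how high is its barrier?

The methyl group sits on C11 and the cyclopropyl group on C8, and both of these carbons are bonded to C6. C6 and C9 are the two bridgehead carbons, and each carries one hydrogen. The bridge between them runs through O7 and C3, and C3 also carries the carbonyl oxygen. C1-C11 and C5-C8 are drawn as double bonds. C9-C3 and C6-O7 are the two bonds that break, and C3 and O7 leave as `O=C=O`. Six carbons remain as the ring of `Cc1cccc(C2CC2)c1`. The step drawn here, read from left to right, is a retro-Diels-Alder loss of carbon dioxide from the bicyclic adduct of a 2-pyrone and an alkyne.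

The forecaster reasoned that a bicyclic framework going over to a benzene ring and a very stable small molecule would release much energy, and it expected an early transition state resembling the reactant. The forecaster judged C6-O7 to be the weaker and more polarised of the two bonds, and it expected that bond to lengthen first, with C9-C3 lagging. Both changes should belong to a single event through one transition state, with no intermediate. The forecaster argued that two sigma bonds would have to break before the new ring gained its stabilisation, and that this would fix the height of the barrier.

For the path itself, unless something else is named, an energy here is an electronic energy at B3LYP-D3(BJ)/def2-SVP in the gas phase, and a barrier is counted from the minimum at the reactant end of the path. Throughout, charges are IAO charges and bond orders are Wiberg bond orders in the IAO basis. The bonds to look at are C9-C3 and C6-O7, and at 2% of the stretch of the path in which the bonds change the electronic energy at B3LYP-D3(BJ)/def2-SVP in the gas phase is 5.0 kcal/mol above the minimum at the reactant end of the path, with C9-C3 at 1.57 Å (bond order 0.88), C6-O7 at 1.59 Å (0.82).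

Where does the transition state lie? The transition state lies at 36% of the stretch of the path in which the bonds change. As for its position in terms of bond change, the blind forecast that the transition state would be early holds: the two breaking bonds have made 39% of their change in bond order at the transition state, on average: by that measure (under 40% early, over 60% late) it is early; where it lies on the way, in per cent of the stretch, is another measure.

How high does the climb go? The calculation gives a barrier of 21.0 kcal/mol in electronic energy above the minimum at the reactant end of the path at ωB97M-V/def2-TZVP//B3LYP-D3(BJ)/def2-SVP in the gas phase. Beside it stands a barrier of 16.3 kcal/mol in electronic energy above the minimum at the reactant end of the path at B3LYP-D3(BJ)/def2-SVP in the gas phase. The blind forecast of 27.0 kcal/mol for the barrier in electronic energy above the minimum at the reactant end of the path at B3LYP-D3(BJ)/def2-SVP in the gas phase came out 10.7 kcal/mol too high.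

Do C6-O7 and C9-C3 change together or one after the other? The blind forecast that C6-O7 would change before C9-C3 along the path holds: along the path C6-O7 changes before C9-C3. At the transition state, C6-O7 is further along than C9-C3. Read bond by bond, C6-O7 reaches half of its change at 35% of the stretch of the path in which the bonds change, and C9-C3 reaches half of its change at 51% of that stretch. The blind forecast that the path would run in one stage holds: the path runs in one stage.

Back to C9-C3 and C6-O7: at 74% of the stretch of the path in which the bonds change the electronic energy at B3LYP-D3(BJ)/def2-SVP in the gas phase is 4.8 kcal/mol below the minimum at the reactant end of the path, with C9-C3 at 2.12 Å (bond order 0.21), C6-O7 at 2.23 Å (0.07). At 74% of that stretch the path is not yet at its end: the energy there lies 45.3 kcal/mol above the minimum at the product end of the path. The step has a reaction energy of -50.1 kcal/mol in electronic energy between the minima at the two ends of the path at B3LYP-D3(BJ)/def2-SVP in the gas phase.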